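In `CC(C)[C@@:2](C)([CH3:8])[S@@:5](C)=[O:7]>>CC(C)[C:2](C)=[CH2:8].C[S:5][OH:7]`, the bond to be made is H8-O7 and the bonds to be broken are H8-C8 and C2-S5. As drawn, from left to right, this step is a sulfoxide syn elimination. The reactant `CC(C)C(C)(C)[S@@](C)=O` is a sulfoxide, drawn with no formal charges. Its sulfur S5 bears a methyl group, the carbon C2 and the oxygen O7, to which it is drawn with a double bond, and the drawing fixes the configuration at S5. C2 bears S5 and three carbon groups: an isopropyl group, an unlabelled methyl group and the methyl carbon C8. It carries no hydrogen of its own. H8 is one of the three hydrogens on C8. The two atoms joined by H8-O7 are the ends of the chain H8, C8, C2, S5, O7, four bonds apart as drawn. The unlabelled methyl group on C2 bears three further hydrogens and the isopropyl carbon attached to C2 bears one; the bonds to these hydrogens stand outside the reaction as drawn. One molecule on the left gives two on the right, and the break of C2-S5 separates them. One product is the alkene `[CH2:8]=[C:2](C)C(C)C`. C8-C2 rises to a double bond. C8 is now a methylene end bearing two hydrogens, and C2 bears the methyl group and the isopropyl group. The second product, `C[S:5][OH:7]`, is methanesulfenic acid, in which O7 bears the former H8 and is drawn with a single bond to S5, and S5 keeps its methyl group. B3LYP-D3(BJ)/def2-SVP, gas phase, for energies, geometries and harmonic frequencies alike; in this class one molecule passes through the saddle point, and both barriers count from the reactant at its lowest located minimum. Added here is the change in zero-point energy, the energy that a molecule's vibrations keep even at absolute zero. 20.7 kcal/mol in electronic energy, 17.1 kcal/mol with zero-point energy: a correction of -3.6 kcal/mol. Four in five of 66 counted reactions of the class show a correction from -4.3 kcal/mol to -3.6 kcal/mol, median -4.0 kcal/mol. Taking 4.0 kcal/mol off the electronic barrier of each of these reactions gave the one with zero-point energy to within 0.4 kcal/mol in at least four cases in five: the margin to keep. Here: 20.7 kcal/mol less 4.0 kcal/mol leaves 16.7 kcal/mol, against 17.1 kcal/mol computed: 0.4 kcal/mol apart, inside the margin. This step's electronic barrier is better taken from ωB97M-V/def2-TZVP, which on the same geometries gives 33.5 kcal/mol.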